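`[CH:8]#[N+:3][O-:9].CC(=O)/[CH:1]=[CH:6]/C(F)(F)F>>CC(=O)[C@@H:1]1[O:9][N:3]=[CH:8][C@H:6]1C(F)(F)F`

`[CH:8]#[N+:3][O-:9].CC(=O)/[CH:1]=[CH:6]/C(C)C>>CC(=O)[C@@H:1]1[O:9][N:3]=[CH:8][C@H:6]1C(C)C`

Each of the two reactions drawn here, read from left to right, is a 1,3-dipolar cycloaddition of a nitrile oxide to an alkene.

One group on one carbon separates these two drawings: the trifluoromethyl member carries a trifluoromethyl group on C6, and the isopropyl member carries an isopropyl group there. Everything else is shared. Both reactions start from the same nitrile oxide, a chain of C8, N3 and O9, with a hydrogen on C8, a triple bond from C8 to N3, a positive charge on N3 and a negative charge on O9. Its partner in each case is an open-chain alkene with the double bond between C1 and C6. An acetyl group sits on C1, and the varied group stands trans to it across that double bond. In both members two bonds form, C8-C6 and O9-C1. C6-C1 drops to a single bond, and C8-N3 is drawn as a double bond in the product. The varied group sits directly on C6, an atom of a new bond, and its own bonds stay as drawn. Each product is a five-membered ring of C1, O9, N3, C8 and C6, a dihydroisoxazole, with the acetyl group on C1 and the member's own group on C6.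

The geometries come from the gas phase for both media; the kind of energy and the level stay the same throughout: electronic energy, at B3LYP-D3(BJ)/def2-SVP; the zero of both barriers is the separated molecules; a gap is called only where it is larger than 1.0 kcal/mol.

The barriers in the gas phase are 4.2 kcal/mol for the trifluoromethyl member and 7.2 kcal/mol for the isopropyl member, a gap of 3.0 kcal/mol with the trifluoromethyl member as the lower.

The trifluoromethyl member comes to a barrier of 5.4 kcal/mol in a conductor-like polarizable continuum model of toluene, the isopropyl member to one of 8.1 kcal/mol; the trifluoromethyl member's is the lower by 2.7 kcal/mol.

Set against the gas phase, the conductor-like model of toluene moves the trifluoromethyl member's barrier by +1.2 kcal/mol and the isopropyl member's by +0.9 kcal/mol; the isopropyl member's barrier less the trifluoromethyl member's makes a gap of +3.0 kcal/mol before the change and of +2.7 kcal/mol after, a move of 0.3 kcal/mol.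

Across 781 counted pairs of 884 reactions in this class, the sizes of the moves have these medians: 0.9 kcal/mol for a barrier, 0.2 kcal/mol for a gap; for eight of ten gaps the move is 0.4 kcal/mol or less; of the 445 pairs whose gap is called in the gas phase, the order is kept in the conductor-like model of toluene by 420, turned round by none and too close to call for 25; the count holds this pair too.

When a further pair of the class is taken up, take the gap in the gas phase as the estimate of the gap in the conductor-like model of toluene, usually to within 0.4 kcal/mol; a single barrier is another matter: its median move, 0.9 kcal/mol, is at least twice the gap's, 0.2 kcal/mol; the 0.4 kcal/mol comes from the spread of the gaps' moves and holds nothing of the error of the continuum model.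

Worked on this pair: a move of 0.3 kcal/mol, within the 0.4 kcal/mol that eight of ten keep; and the order stands: the lower barrier is the trifluoromethyl member's in the gas phase and in the conductor-like model of toluene.

How often such an estimate holds was counted on some computed cases of the class; for further cases it may hold less often.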